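Question: for the step `O=S(=O)(c1ccccc1)/[CH:7]=[CH:4]/[CH:6]=[CH2:8].FC(F)[CH:1]=[O:3]>>O=S(=O)(c1ccccc1)[C@@H:7]1[CH:4]=[CH:6][CH2:8][C@@H:1](C(F)F)[O:3]1`, how high is the barrier, how long are the two new bonds at the transition state, and what is the character of that transition state?

The forecaster reasoned from the structures that the sulfonyl group on C7 would draw electron density from that end of the chain, and so mistook the methylene end C8 for the nucleophilic terminus, though this π acceptor makes C8 the electrophilic one. As drawn, from left to right, this step is a hetero-Diels-Alder reaction of a diene with a heterodienophile. Partner A is `[CH2:8]=[CH:6]/[CH:4]=[CH:7]/S(=O)(=O)c1ccccc1`, which bears C4, C6, C7 and C8, and partner B is `[O:3]=[CH:1]C(F)F`, which bears C1 and O3.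

The drawn structures show what must change. C8-C1 forms, C7-O3 forms, and a six-membered ring closes. C6-C4 rises to a double bond, and C8-C6, C4-C7 and C1-O3 each drop to a single bond. In the product C7 carries the sulfonyl group, C1 carries the difluoromethyl group, and O3 stands between C1 and C7 in the ring.

The forecaster judged the aldehyde carbon C1 to be electrophilic, and it reasoned that the difluoromethyl group beside it would sharpen that character. Having taken C8 for the nucleophilic terminus, it expected the natural first contact to be between C8 and C1, so this bond should be well advanced at the transition state. The forecaster reasoned that O3 would be a poor nucleophile and, on the same mistaken picture of the diene, that C7 would be electron-poor, so C7-O3 should trail well behind and stay the longer of the two contacts. The forecaster assumed that both partners were electron-poor and that the orbital match would be mediocre. An aldehyde should also be a sluggish partner, so the barrier should stand above that of a simple diene and alkene. The forecaster concluded that the advanced carbon-carbon bond and the lagging carbon-oxygen bond would offset each other, and that the transition state would be central overall.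

Now the height of the barrier. For the energies, unless something else is named, barriers are counted from the separated molecules and given in electronic energy with zero-point energy, in the gas phase, at ωB97X-D/def2-TZVP//B3LYP-D3(BJ)/def2-SVP. Keeping the structures of the saddle point and of the minima on both sides as B3LYP-D3(BJ)/def2-SVP gave them, the barrier in electronic energy with zero-point energy above the separated molecules in the gas phase is 15.5 kcal/mol at B3LYP-D3(BJ)/def2-SVP, 15.3 kcal/mol at B3LYP-D3(BJ)/6-31G(d), 23.7 kcal/mol at M06-2X/def2-TZVP, 23.6 kcal/mol at ωB97M-V/def2-TZVP and 25.9 kcal/mol at ωB97X-D/def2-TZVP. The blind forecast of 25.0 kcal/mol for the barrier in electronic energy with zero-point energy above the separated molecules at ωB97X-D/def2-TZVP//B3LYP-D3(BJ)/def2-SVP in the gas phase came out 0.9 kcal/mol too low, which counts as a hit. The overall step carries a -28.9 kcal/mol reaction energy at ωB97X-D/def2-TZVP//B3LYP-D3(BJ)/def2-SVP in the gas phase, in electronic energy with zero-point energy, between the separate, relaxed molecules of the two sides. The medium enters next. The barrier, counted from the separated molecules, rises by 1.1 kcal/mol on the way from the gas phase into the SMD (solvation model based on density) continuum model of acetonitrile, at B3LYP-D3(BJ)/def2-SVP, in electronic energy.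

Then the path itself. The path runs in one stage. Its saddle point is the exo one, and the reacting atoms there form a ring of six atoms. That structure has C8-C1 measuring 2.04 Å at the transition state, and the forecast of 2.08 Å for C8-C1 came out 0.04 Å too long, which counts as a hit. The oxygen end of the ring shows C7-O3 measuring 2.06 Å. The forecast of 2.45 Å for C7-O3 came out 0.39 Å too long. In the closed ring the calculation has C8-C1 measuring 1.53 Å at the product end of the path and C7-O3 measuring 1.39 Å.

The frontier orbitals of the separate partners come next. Partner A has the HOMO of partner A at -7.1 eV at B3LYP-D3(BJ)/def2-SVP and the LUMO of partner A at -2.1 eV at B3LYP-D3(BJ)/def2-SVP. Partner B has the HOMO of partner B at -7.8 eV at B3LYP-D3(BJ)/def2-SVP and the LUMO of partner B at -1.9 eV at B3LYP-D3(BJ)/def2-SVP. The gap from the HOMO of partner A to the LUMO of partner B at B3LYP-D3(BJ)/def2-SVP, 5.2 eV, is smaller than the gap from the HOMO of partner B to the LUMO of partner A at B3LYP-D3(BJ)/def2-SVP, 5.8 eV.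

Charges are IAO charges and bond orders are Wiberg bond orders in the IAO basis, at B3LYP-D3(BJ)/def2-SVP. Two further measures describe the saddle point: how much charge has moved between the partners and how far each bond order has come. On these terms partner A has given up 0.24 e of charge at the transition state, and partner B has taken up 0.24 e of charge at the transition state. Within the four-carbon chain the calculation has a C6-C4 bond order of 1.41 at the transition state, a C8-C6 bond order of 1.41 and a C4-C7 bond order of 1.47. The carbonyl link carries a C1-O3 bond order of 1.44. The two new bonds carry a C8-C1 bond order of 0.47 and a C7-O3 bond order of 0.33. C8-C1 stands at 47% of its change in bond order, and C7-O3 stands at 33% of its change in bond order. On average the two forming bonds stand at 40% of their change in bond order, and the blind forecast that the transition state would be central holds: this is a central transition state.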